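`[CH:7]#[N+:8][CH2-:5].N#CC[CH:4]=[CH2:2]>>N#CC[C@@H:4]1[CH2:5][N:8]=[CH:7][CH2:2]1`

`c1ccc([C:7]#[N+:8][CH2-:5])cc1.N#CC[CH:4]=[CH2:2]>>N#CC[C@H:4]1[CH2:5][N:8]=[C:7](c2ccccc2)[CH2:2]1`

The two reactions shown share their class: either one, taken from left to right as drawn, is a 1,3-dipolar cycloaddition of a nitrile ylide to an alkene.

The hydrogen member and the phenyl member use the same alkene, `N#CC[CH:4]=[CH2:2]`: C2 is its methylene end, double-bonded to C4, and C4 carries a methylene with a cyano group on it. On the left-hand side this alkene stands beside a nitrile ylide, `[CH:7]#[N+:8][CH2-:5]` in the hydrogen member and `c1ccc([C:7]#[N+:8][CH2-:5])cc1` in the phenyl member. Each ylide has a triple bond from C7 to N8, a positive charge on N8 and a negative charge on the methylene carbon C5. On the right-hand side stands one molecule in each case, `N#CC[C@@H:4]1[CH2:5][N:8]=[CH:7][CH2:2]1` and `N#CC[C@H:4]1[CH2:5][N:8]=[C:7](c2ccccc2)[CH2:2]1`. It has a five-membered ring with one nitrogen in it. That ring is made up of C4, C5, N8, C7 and C2. The new bonds are C7-C2 and C5-C4, the same two in both members. C2-C4 drops to a single bond. The ylide's carbon-nitrogen triple bond appears as a double bond in the ring, and the two formal charges are gone. The one group changed is the one on C7: a hydrogen in the hydrogen member, a phenyl ring in the phenyl member. It sits directly on C7, an atom whose bonds change, on both sides: on the left as a substituent of the triple-bonded carbon, on the right as a substituent of the ring carbon double-bonded to N8 and bonded to C2.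

Reactants and products keep the structures optimised at B3LYP-D3(BJ)/def2-SVP, at whichever level their energy is computed; which member has the lower, that is the more negative, reaction energy is said only for differences above 1.0 kcal/mol; the reaction energies compared are electronic ones, for the gas phase; one definition serves both members: right-hand side less left-hand side, taken between the separate, relaxed molecules of the two sides.

Taken at B3LYP-D3(BJ)/def2-SVP, the reaction energy is -71.3 kcal/mol in the hydrogen member's case and -73.8 kcal/mol in the phenyl member's, so that the phenyl member lies 2.5 kcal/mol lower.

For the reaction energy at ωB97M-V/def2-TZVP the calculation returns -76.9 kcal/mol for the hydrogen member and -79.7 kcal/mol for the phenyl member; the two differ by 2.8 kcal/mol, with the phenyl member the lower.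

Run the phenyl member's reaction forwards and the hydrogen member's backwards, on paper: the energy of that exchange is the phenyl member's reaction energy less the hydrogen member's.

The hydrogen member's reaction energy shifts by -5.6 kcal/mol between B3LYP-D3(BJ)/def2-SVP and ωB97M-V/def2-TZVP; the phenyl member's shifts by -5.9 kcal/mol; the difference was -2.5 kcal/mol and becomes -2.8 kcal/mol: a change of 0.3 kcal/mol.

For this class the count runs over 328 pairs, which draw on 315 reactions: 0.5 kcal/mol is the median size of a difference's change, 6.4 kcal/mol that of a reaction energy's shift; in eight pairs out of ten the change is 1.1 kcal/mol or less; for the 225 pairs that can be ranked at B3LYP-D3(BJ)/def2-SVP, the ranking at ωB97M-V/def2-TZVP is the same in 201, reversed in none and too close to call in 24; the pairs counted for the class include this pair.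

For a pair of the class that was not counted, estimate the difference at ωB97M-V/def2-TZVP by the one at B3LYP-D3(BJ)/def2-SVP; eight times out of ten the two lie within 1.1 kcal/mol; of the 225 ranked pairs the ranking survives in 201; one reaction energy alone shifts by 6.4 kcal/mol in the median, at least double the 0.5 kcal/mol of a difference; the 1.1 kcal/mol reflects how the differences scatter, not how accurate either level is.

This pair: a change of 0.3 kcal/mol in the difference, within the 1.1 kcal/mol that covers eight pairs in ten; the phenyl member stays the lower member, at B3LYP-D3(BJ)/def2-SVP and at ωB97M-V/def2-TZVP.

How often such an estimate holds was counted on some computed cases of the class; for further cases it may hold less often.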